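`O=c1o[c:1](C(F)(F)F)[cH:8][cH:5][cH:3]1.[CH:7]#[CH:4]>>O=C1O[C@@:1]2(C(F)(F)F)[CH:8]=[CH:5][C@@H:3]1[CH:7]=[CH:4]2`

`O=c1o[c:1](C(F)(F)F)[cH:8][cH:5][cH:3]1.CO[C:7]#[CH:4]>>CO[C:7]1=[CH:4][C@@:1]2(C(F)(F)F)OC(=O)[C@@H:3]1[CH:5]=[CH:8]2`

The pair shown is made of two reactions of a single class: each time, from left to right as drawn, a Diels-Alder reaction of a 2-pyrone with an alkyne.

The two reactions differ in a single group: the hydrogen on C7 of the hydrogen member is a methoxy group in the methoxy member. The left-hand side of each reaction holds two molecules, a six-membered pyrone ring bearing a trifluoromethyl group and an alkyne. In the pyrone, the ring oxygen is bonded to the carbonyl carbon and to C1, which bears the trifluoromethyl group; from C1 the ring runs through C8 and C5 to C3, which closes back onto the carbonyl carbon. In the alkyne, C7 is triple-bonded to C4. The right-hand side of each reaction holds one bicyclic molecule with C1 and C3 as bridgeheads, linked by three bridges: the ring oxygen and carbonyl carbon, C8 and C5, and C4 and C7. That molecule has two bonds that the left-hand side lacks, C3-C7 and C1-C4, and no link between two atoms is gone. On the right-hand side, C3-C5 and C8-C1 are single bonds, C5-C8 is a double bond, and C7-C4 is a double bond in place of the triple bond. The methoxy group stands on C7 on both sides, directly on an atom whose bonds change: on the left at one end of the triple bond, on the right on a carbon bonded to C3 and doubly bonded to C4.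

Lower means more negative or less positive, and a lower member is named only where the two differ by more than 1.0 kcal/mol; one definition serves both members: right-hand side less left-hand side, taken between the separate, relaxed molecules of the two sides; what is compared throughout is the electronic reaction energy in the gas phase; reactants and products keep the structures optimised at B3LYP-D3(BJ)/def2-SVP, at whichever level their energy is computed.

At B3LYP-D3(BJ)/def2-SVP the reaction energy of the hydrogen member is -40.0 kcal/mol and that of the methoxy member -49.8 kcal/mol: a difference of 9.8 kcal/mol, and the methoxy member lies lower.

For the reaction energy at ωB97M-V/def2-TZVP the calculation returns -42.3 kcal/mol for the hydrogen member and -53.2 kcal/mol for the methoxy member; the difference comes to 10.9 kcal/mol, and the lower value belongs to the methoxy member.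

The methoxy member's reaction energy less the hydrogen member's equals the energy of an exchange on paper, in which the methoxy member's reaction runs forwards and the hydrogen member's backwards.

From B3LYP-D3(BJ)/def2-SVP to ωB97M-V/def2-TZVP, -2.3 kcal/mol is the shift of the hydrogen member's reaction energy and -3.4 kcal/mol that of the methoxy member's; that takes the difference from -9.8 kcal/mol to -10.9 kcal/mol: a change of 1.1 kcal/mol.

For 550 counted pairs from 320 reactions of the class, a pair's difference changes by a median of 0.4 kcal/mol, against 2.0 kcal/mol for a reaction energy alone, both as sizes; in eight pairs out of ten the change is 0.9 kcal/mol or less; of 430 pairs with a lower member at B3LYP-D3(BJ)/def2-SVP, that member is still the lower at ωB97M-V/def2-TZVP in 405, the other one in none, and the call is too close in 25; this pair was itself counted for the class.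

In the case of one more pair from this class, the difference at ωB97M-V/def2-TZVP can be put equal to the one at B3LYP-D3(BJ)/def2-SVP, a rule that is off by 0.9 kcal/mol or less eight times out of ten; of the 430 ranked pairs the ranking survives in 405; a difference changes by 0.4 kcal/mol in the median, a reaction energy on its own shifts by 2.0 kcal/mol: at least twice as much; the counts compare one setting with the other and give no verdict on either level.

Held against that rule, this pair's difference changes by 1.1 kcal/mol, outside the rule's 0.9 kcal/mol; the methoxy member stays the lower member, at B3LYP-D3(BJ)/def2-SVP and at ωB97M-V/def2-TZVP.

How often such an estimate holds was counted on some computed cases of the class; for further cases it may hold less often.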